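Start on the left of the arrow, with two separate molecules and nothing yet joined between them. The reaction as drawn is `[CH:8]#[N+:2][S-:9].CC(C)(C)C(=O)[CH:4]=[CH2:1]>>CC(C)(C)C(=O)[C@H:4]1[CH:8]=[N:2][S:9][CH2:1]1`.

The first molecule, `[CH:8]#[N+:2][S-:9]`, is a short chain of three heavy atoms. C8 carries the one hydrogen and is triple-bonded to N2, and N2 is bonded to S9. As drawn, N2 has a formal plus charge and S9 a formal minus charge, and the two ends of the chain are C8 and S9. The second molecule, `[CH2:1]=[CH:4]C(=O)C(C)(C)C`, is a ketone with a tert-butyl group on one side of the carbonyl and a vinyl group on the other. C4 is the alkene carbon bonded to the carbonyl carbon, and C1 is the methylene end of the double bond.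

Now the right of the arrow, `CC(C)(C)C(=O)[C@H:4]1[CH:8]=[N:2][S:9][CH2:1]1`. This molecule has a five-membered ring holding three carbons, one nitrogen and one sulfur, and the ketone side chain hangs on one ring carbon. Reading round that ring by labels gives C4, C8, N2, S9, C1 and back to C4.

Two new bonds must form to get there: C8-C4 and S9-C1. C4-C1 drops to a single bond. C8-N2 is triple as drawn on the left and double as drawn on the right. N2 stays bonded to S9, and the carbonyl is drawn the same on both sides.

The step drawn here, read from left to right, is a 1,3-dipolar cycloaddition of a nitrile sulfide to an alkene.

A path joins those two ends, and it can be followed point by point. The level is B3LYP-D3(BJ)/def2-SVP in the gas phase and the energies are given in electronic energy, unless something else is named; a barrier is counted from the complex of the two partners. Charges are IAO charges and bond orders are Wiberg bond orders in the IAO basis.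

The atoms to watch are the pairs C8 and C4, and S9 and C1. At 1% of the stretch of the path in which the bonds change the electronic energy at B3LYP-D3(BJ)/def2-SVP in the gas phase is 6.4 kcal/mol above the complex of the two partners, with C8-C4 at 2.95 Å (bond order 0.03), S9-C1 at 3.00 Å (0.08).

Where does the transition state lie? The transition state comes at 43% of the stretch of the path in which the bonds change. The climb to that point comes out as a barrier of 11.3 kcal/mol in electronic energy above the complex of the two partners at B3LYP-D3(BJ)/def2-SVP in the gas phase. Beside it stands a barrier of 13.8 kcal/mol in electronic energy above the complex of the two partners at ωB97M-V/def2-TZVP//B3LYP-D3(BJ)/def2-SVP in the gas phase.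

How far have the bond changes come there? Judged by how far the bond changes have come, the transition state is early.

Back to the pairs C8 and C4, and S9 and C1, now on the other side of the transition state. At 51% of the stretch of the path in which the bonds change the electronic energy at B3LYP-D3(BJ)/def2-SVP in the gas phase is 10.5 kcal/mol above the complex of the two partners, with C8-C4 at 2.23 Å (bond order 0.34), S9-C1 at 2.55 Å (0.42). At 51% of that stretch the path is not yet at its end: the energy there lies 44.8 kcal/mol above the minimum at the product end of the path. The step has a reaction energy in electronic energy between the minima at the two ends of the path at B3LYP-D3(BJ)/def2-SVP in the gas phase that comes to -34.3 kcal/mol.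

Does the path run in one stage or in more? The path runs in one stage. With the geometries unchanged, a better level, ωB97M-V/def2-TZVP, gives this step a reaction energy of -43.1 kcal/mol.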